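On seeing `C[B:7](C)[CH2:4]/[CH:6]=[CH:3]/C1CCC1>>C[B:7](C)[C@@H:3](C1CCC1)[CH:6]=[CH2:4]`, the forecaster thought of the empty p orbital on boron. As drawn, from left to right, this step is a 1,3-borotropic shift of an allylboron compound.

What can be read off the drawing alone? B7 carries two methyl groups and sits on the methylene end C4. C6 stands in the middle of the three-carbon chain, and C3 at its far end carries the cyclobutyl group. The ring of that group holds four carbon atoms and is drawn the same on both sides. B7-C3 forms and B7-C4 breaks, while C4-C6 rises to a double bond and C6-C3 drops to a single bond.

The drawing gives no energy and no distance, so everything beyond this has to be reasoned or computed. What would set the height of the climb? The forecaster pictured boron bridging C4 and C3 in a compact cyclic arrangement, with C6 as the hinge. It reasoned that no radical or ionic intermediate would be needed. The barrier should therefore stay under that of the same move among carbon atoms alone. The two methyl groups would make boron a weaker acceptor than an unsubstituted boron, and they should raise the barrier slightly.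

Where would the transition state lie along the path? The forecaster judged the step to be uphill. It reasoned that boron would move from an unbranched carbon to a secondary carbon bearing the ring. It also reasoned that the alkene would pass from internal and disubstituted to terminal and monosubstituted. The forecaster argued that an uphill rearrangement should have a transition state displaced toward the product. It concluded that the forming bond B7-C3 should be the shorter of the two changing bonds, and that both should stay long with boron bridging. The cyclobutyl group on C3 should resist a very short forming bond. The forecaster expected a late transition state.

Three questions now need numbers: the height of the climb, the two lengths, and the position of the transition state on the path. What follows is electronic energy at M06-2X/def2-TZVP on geometries from B3LYP-D3(BJ)/def2-SVP in the gas phase wherever nothing else is named, with each barrier counted from the reactant at its lowest located minimum. For the energy of the step as a whole, the calculation gives a 2.5 kcal/mol reaction energy in electronic energy between the separate, relaxed molecules of the two sides at M06-2X/def2-TZVP//B3LYP-D3(BJ)/def2-SVP in the gas phase. And the climb itself? The computed path has an 11.1 kcal/mol barrier in electronic energy above the reactant at its lowest located minimum at M06-2X/def2-TZVP//B3LYP-D3(BJ)/def2-SVP in the gas phase. The blind forecast of 16.0 kcal/mol for the barrier in electronic energy above the reactant at its lowest located minimum at M06-2X/def2-TZVP//B3LYP-D3(BJ)/def2-SVP in the gas phase was 4.9 kcal/mol too high.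

Next, the geometry, beginning with the forming bond. The calculation has B7-C3 at 1.59 Å at the product end of the path and B7-C3 at 1.76 Å at the transition state. The forecast of 2.18 Å for B7-C3 was 0.42 Å too long.

What of the breaking bond? The optimised structures have B7-C4 at 1.59 Å at the reactant end of the path and B7-C4 at 1.92 Å at the transition state. The forecast of 2.30 Å for B7-C4 was 0.38 Å too long. Side by side, B7-C3 at the transition state, 1.76 Å, is shorter than B7-C4, 1.92 Å.

Lengths alone leave open how far each bond has travelled, and that needs a measure of its own. By bond order is meant the Wiberg bond order in the IAO basis, by charge the IAO charge, at B3LYP-D3(BJ)/def2-SVP. Has the charge on the atoms moved on the way up? For boron, the calculation sets a charge of 0.35 e on B7 at the reactant end of the path beside a charge of 0.19 e on B7 at the transition state. For the methylene end, the pair is a charge of -0.38 e on C4 at the reactant end of the path and a charge of -0.30 e on C4 at the transition state. For the carbon bearing the ring, the pair is a charge of -0.14 e on C3 at the reactant end of the path and a charge of -0.18 e on C3 at the transition state.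

What do the bonds themselves look like at the top of the climb? The boron contacts have a B7-C3 bond order of 0.64 and a B7-C4 bond order of 0.52. Within the carbon chain, the structure has a C4-C6 bond order of 1.35 and a C6-C3 bond order of 1.19.

Does the path break into parts? Along the path the bonds change in one stage. How far along, then, does the transition state stand? B7-C3 stands at 66% of its change in bond order at the transition state, and B7-C4 stands at 48% of its change in bond order. At the transition state, B7-C3 is further along than B7-C4. On average the two forming and breaking bonds stand at 57% of their change in bond order at the transition state. The blind forecast that the transition state would be late does not hold: this is a central transition state.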